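We put the structure on the board: `CCNC(=O)c1sc2nc(N)[n:2][c:5](-[c:7]3[cH:1]cc(C#N)c[c:3]3[CH3:9])[c:4]2[cH:8]1`. We begin at the far end, with the ethyl group on the amide nitrogen, and walk inward. The amide carbonyl carbon sits on a thiophene ring, and the neighbouring thiophene carbon carries H8. From there we step to C4, a carbon shared by the thiophene and a pyrimidine. Around the pyrimidine we find an amino group on the carbon bonded to N2, and then C5, the ring carbon bonded to both N2 and C4. From C5 a single bond runs out to C7 of a benzene ring. That ring has a cyano group directly across from C7, a methyl group carrying H9 on C3, and H1 on C1.

The bond C7-C5 is our axis, and everything we have walked past rides on one end or the other of it. No bond forms or breaks: this is the passage of two joined aromatic rings through one plane. Of the four atoms beside the axis, C4 belongs to a fused ring, N2 is bare, C3 bears a methyl group and C1 bears a hydrogen.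

The drawing leaves several questions open. Which atoms meet as the rings turn? How far do the ring planes swing from the start to the saddle point? Which contacts are tightest on each side? Do the axis and the angles at C5 give way? How much energy does the passage take, and do the two ends lie level?

We take the geometry first. Going through the plane brings C3 past N2 and C1 past C4. At the saddle point the angle between the two ring planes comes to 0°; it is about 55° at the start and about 55° at the end. At the saddle point the dihedral angle C3-C7-C5-C4 comes to 180°. H9···N2 at 2.48 Å is the closest contact on its side at the saddle point. H1···H8 at 1.72 Å is the closest contact on its side at the saddle point. At the start the angle C7-C5-C4 is 121°, at the saddle point 126°, at the end 121°. C7-C5 goes from 1.49 Å at the start to 1.50 Å at the saddle point and to 1.49 Å at the end.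

Now we turn to the energies. Read each energy as a gas-phase electronic energy and each barrier as the height above the first minimum. Behind the numbers is a neural network potential, OrbMol v2, built to match ωB97M-V/def2-TZVPD; only one starting conformer was followed. The passage costs a climb of 8.4 kcal/mol to the saddle point. Start and end differ by 0.0 kcal/mol and count as level. Only this passage was computed, not the one that brings C3 past C4.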